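`CC(C)C/[C:2](=[CH:4]/[O:8][C:6](C)=O)[C:5](C)=[O:9]>>CC(C)C/[C:2]([CH:4]=[O:8])=[C:5](\C)[O:9][C:6](C)=O`

`C[Si](C)(C)/[C:2](=[CH:4]/[O:8][C:6](C)=O)[C:5](C)=[O:9]>>C[Si](C)(C)/[C:2]([CH:4]=[O:8])=[C:5](\C)[O:9][C:6](C)=O`

Each of the two reactions drawn here, read from left to right, is a 1,5-shift of an acyl group between the two oxygens of an enol ester of a 1,3-dicarbonyl compound.

Both molecules share one reacting frame, the five-atom chain O8, C4, C2, C5, O9. In each reactant, C2 is double-bonded to C4, a carbon with one hydrogen that carries O8, and single-bonded to C5, the carbonyl carbon of a methyl ketone with O9 as its oxygen. Each reactant is an enol acetate: O8 bears an acetyl group through C6. In both reactions the O9-C6 bond forms and the O8-C6 bond breaks. In the same step C4-O8 rises to a double bond, C2-C4 drops to a single bond, C5-C2 rises to a double bond and O9-C5 drops to a single bond. The one group that is changed stands on C2: an isobutyl group, attached through its methylene carbon, in the isobutyl member, and a trimethylsilyl group, attached through silicon, in the trimethylsilyl member. C2 is the middle atom of the chain and belongs to two bonds that change order; the bond from C2 to the group is drawn alike on both sides. Each product is again an enol acetate: C5 now carries the methyl group and, through O9, the acetyl group, and C4 and O8 form an aldehyde group on C2.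

The barriers are given at B3LYP-D3(BJ)/def2-SVP, in the gas phase, all of them; a gap is called only where it is larger than 1.0 kcal/mol; the geometries come from B3LYP-D3(BJ)/def2-SVP for both kinds of energy, the harmonic frequencies from the same level; for either member a barrier is the height above the reactant at its lowest located minimum; a zero-point-corrected energy holds the electronic energy and the zero-point energy of the harmonic vibrations.

For the isobutyl member the barrier in electronic energy is 16.6 kcal/mol, for the trimethylsilyl member it is 18.7 kcal/mol, a gap of 2.1 kcal/mol with the isobutyl member as the lower.

In the zero-point-corrected energy, the isobutyl member has a barrier of 15.8 kcal/mol and the trimethylsilyl member one of 18.1 kcal/mol: the two lie 2.3 kcal/mol apart, and the isobutyl member has the lower barrier.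

Going from electronic energy to the zero-point-corrected energy, the barrier of the isobutyl member moves by -0.8 kcal/mol, that of the trimethylsilyl member by -0.6 kcal/mol: the gap (the trimethylsilyl member's barrier less the isobutyl member's) goes from +2.1 kcal/mol to +2.3 kcal/mol and so moves by 0.2 kcal/mol.

Taking the counted pairs of the class together, 311 pairs of 235 reactions, the median size of a barrier's move is 0.6 kcal/mol, that of a gap's move 0.2 kcal/mol; 0.3 kcal/mol or less is the move of eight gaps in ten; among the 175 pairs with a called gap in electronic energy the order is the same in the zero-point-corrected energy for 168, the other way round for none and too close to call for 7; this pair is one of those counted.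

Should a further pair of this class come up, the gap in the zero-point-corrected energy is usually found within 0.3 kcal/mol of the gap in electronic energy; a barrier by itself moves by 0.6 kcal/mol in the median, at least twice as far as a gap (0.2 kcal/mol); these numbers are on the change of the kind of energy alone, not on how true the harmonic treatment is.

Here the gap moves by 0.2 kcal/mol, which is within the allowance of 0.3 kcal/mol; the pair's order holds: the isobutyl member has the lower barrier in electronic energy and in the zero-point-corrected energy.

How often such an estimate holds was counted on some computed cases of the class; for further cases it may hold less often.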